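The question is what number stands for the barrier of the step `C[C:7]1(C)[C:5](C(F)F)=[CH:2][CH2:1][S:3]1(=O)=O>>C[C:7](C)=[C:5](C(F)F)[CH:2]=[CH2:1].O=[S:3]=O`, given that one saddle point can be quoted in several ways.

In the reactant `C[C:7]1(C)[C:5](C(F)F)=[CH:2][CH2:1][S:3]1(=O)=O`, S3 carries two oxo groups and is bonded to C7 and to C1. C7 bears two methyl groups and is joined to C5. C5 bears the difluoromethyl group and is doubly bonded to C2, and C1 is a methylene group next to C2. The ring has five members. Reading across the arrow, C7-S3 and C1-S3 break, C7-C5 and C2-C1 each rise to a double bond, and C5-C2 drops to a single bond. Sulfur leaves with its two oxygen atoms as `O=S=O`, and the carbon chain remains as the diene `C=CC(=C(C)C)C(F)F`. As drawn, from left to right, this step is a cheletropic loss of sulfur dioxide from a 3-sulfolene to a diene.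

How high is the climb to the saddle point? How far does that figure move with the kind of energy, with the level of theory and with the medium?

A convention comes first: unless the sentence names something else, read every energy as electronic energy at ωB97M-V/def2-TZVP on geometries from B3LYP-D3(BJ)/def2-SVP in the gas phase and every barrier as measured from the reactant at its lowest located minimum. The calculation gives the step a 37.0 kcal/mol barrier at ωB97M-V/def2-TZVP//B3LYP-D3(BJ)/def2-SVP in the gas phase, in electronic energy, above the reactant at its lowest located minimum.

Now the kind of energy. Zero-point energy is the vibrational energy that a molecule keeps even in its lowest vibrational state. Taking it in gives a 34.8 kcal/mol barrier at ωB97M-V/def2-TZVP//B3LYP-D3(BJ)/def2-SVP in the gas phase, in electronic energy with zero-point energy, above the reactant at its lowest located minimum. The next kind is enthalpy, with a 35.2 kcal/mol barrier at ωB97M-V/def2-TZVP//B3LYP-D3(BJ)/def2-SVP in the gas phase, in enthalpy, above the reactant at its lowest located minimum. Free energy then gives a 33.9 kcal/mol barrier at ωB97M-V/def2-TZVP//B3LYP-D3(BJ)/def2-SVP in the gas phase, in free energy (harmonic, 1 atm), above the reactant at its lowest located minimum. The treatment of the low modes is the next choice, and it yields a 34.1 kcal/mol barrier at ωB97M-V/def2-TZVP//B3LYP-D3(BJ)/def2-SVP in the gas phase, in free energy (low modes after Grimme, 1 atm), above the reactant at its lowest located minimum. The standard state remains. The harmonic treatment gives a 33.9 kcal/mol barrier at ωB97M-V/def2-TZVP//B3LYP-D3(BJ)/def2-SVP in the gas phase, in free energy (harmonic, 1 M), above the reactant at its lowest located minimum. The low-mode treatment gives a 34.1 kcal/mol barrier at ωB97M-V/def2-TZVP//B3LYP-D3(BJ)/def2-SVP in the gas phase, in free energy (low modes after Grimme, 1 M), above the reactant at its lowest located minimum.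

Next comes the level of theory. With the saddle point and the minima on both sides kept as optimised at B3LYP-D3(BJ)/def2-SVP, the barrier in electronic energy above the reactant at its lowest located minimum in the gas phase comes to 23.2 kcal/mol at B3LYP-D3(BJ)/def2-SVP, 25.9 kcal/mol at B3LYP-D3(BJ)/6-31G(d), 31.0 kcal/mol at PBE0-D3(BJ)/def2-SVP and 37.0 kcal/mol at ωB97M-V/def2-TZVP. Two of these levels can be set directly against the level of the geometries. Set against B3LYP-D3(BJ)/def2-SVP, B3LYP-D3(BJ)/6-31G(d)//B3LYP-D3(BJ)/def2-SVP raises the barrier, counted from the reactant at its lowest located minimum, by 2.7 kcal/mol; both barriers are in electronic energy in the gas phase. Set against B3LYP-D3(BJ)/def2-SVP, PBE0-D3(BJ)/def2-SVP//B3LYP-D3(BJ)/def2-SVP raises the barrier, counted from the reactant at its lowest located minimum, by 7.8 kcal/mol; both barriers are in electronic energy in the gas phase.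

The medium comes last. What does a continuum solvent do to the barrier? The first solvent is treated with two continuum models. The barrier, counted from the reactant at its lowest located minimum, rises by 1.5 kcal/mol on the way from the gas phase into a conductor-like polarizable continuum model of acetonitrile, at B3LYP-D3(BJ)/def2-SVP, in electronic energy. The barrier, counted from the reactant at its lowest located minimum, rises by 1.4 kcal/mol on the way from the gas phase into the SMD (solvation model based on density) continuum model of acetonitrile, at B3LYP-D3(BJ)/def2-SVP, in electronic energy. The second solvent is also treated with two. The barrier, counted from the reactant at its lowest located minimum, moves by 0.8 kcal/mol on the way from the gas phase into a conductor-like polarizable continuum model of toluene, at B3LYP-D3(BJ)/def2-SVP, in electronic energy: the two values count as about the same. The barrier, counted from the reactant at its lowest located minimum, moves by 0.6 kcal/mol on the way from the gas phase into the SMD (solvation model based on density) continuum model of toluene, at B3LYP-D3(BJ)/def2-SVP, in electronic energy: the two values count as about the same.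

Where does the step lead? The step has a 2.5 kcal/mol reaction energy at B3LYP-D3(BJ)/def2-SVP in the gas phase, in electronic energy, between the minima at the two ends of the path. It has a 14.3 kcal/mol reaction energy at ωB97M-V/def2-TZVP//B3LYP-D3(BJ)/def2-SVP in the gas phase, in electronic energy, between the minima at the two ends of the path.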